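The bonds to be made and broken in `FC(F)(F)[C:7](=[CH2:4])[CH2:6][N:3]=[N+:2]=[N-:9]>>FC(F)(F)[C:7]([CH2:4][N:9]=[N+:2]=[N-:3])=[CH2:6]` are N9-C4, which forms, and N3-C6, which breaks. The step drawn here, read from left to right, is a [3,3]-sigmatropic shift of an allylic azide (Winstein rearrangement). The molecules on the two sides of this step are the same, though atoms have changed places: the step is degenerate. The reactant `FC(F)(F)[C:7](=[CH2:4])[CH2:6][N:3]=[N+:2]=[N-:9]` is built on a three-carbon chain. Its central carbon, C7, carries the trifluoromethyl group, a double bond to the methylene carbon C4 and a single bond to the methylene carbon C6. The azide group is attached to C6 through N3, and its nitrogen chain runs on through N2, which has the formal positive charge, to the terminal N9, which has the formal negative charge. The atoms N9, N2, N3, C6, C7 and C4 make up an open chain, with N9 and C4 at its ends. C4 bears two hydrogens and no nitrogen. C6-C7 rises to a double bond and C7-C4 drops to a single bond. In the product `FC(F)(F)[C:7]([CH2:4][N:9]=[N+:2]=[N-:3])=[CH2:6]`, the azide group is attached to C4 through N9, C6 is a terminal methylene carbon, and N3 is the terminal nitrogen with the formal negative charge. Counted from the reactant at its lowest located minimum: electronic energies, gas phase, geometries from B3LYP-D3(BJ)/def2-SVP throughout. From B3LYP-D3(BJ)/def2-SVP to ωB97M-V/def2-TZVP this step's barrier goes from 26.8 kcal/mol to 28.0 kcal/mol: by +1.2 kcal/mol. The moves of 141 steps computed alike in its class have the median +2.3 kcal/mol; eight of ten moves range from +1.5 kcal/mol to +3.1 kcal/mol: this step lies under the lower end of that span. The ωB97M-V/def2-TZVP barrier of a next step computed alike is estimated from its B3LYP-D3(BJ)/def2-SVP barrier by adding the class's median, and 0.8 kcal/mol is the allowance: among the steps counted the allowance covered eight of ten or more. By themselves this step's two barriers differ by 1.2 kcal/mol; adding the median gives 29.1 kcal/mol and leaves 1.1 kcal/mol: outside the allowance. This step is one of the 141 steps counted.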